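Student: How high is the barrier for `C=[C:9]1CC(=O)[CH:5]1[CH2:2][CH:7]=O>>C=[C:9](CC(=O)[CH:5]=[CH2:2])[CH:7]=O`, and what does its transition state look like?

Tutor: Let us begin with somebody who saw only the drawn structures. The forecaster thought at once of a migration joined to a ring opening. It pictured the formyl carbon shifting while the four-membered ring opens, all in one four-centre arrangement. The forecaster reasoned that orbital overlap in so small a cyclic array would be poor, so that the barrier should be raised. Against that, the forecaster argued that opening the small ring should give energy back as the ring bond lengthens. It reasoned further that the aldehyde group would stabilise whatever character develops on the migrating carbon. The forecaster thought the ketone next to the ring carbon and the exocyclic methylene group would help in the same manner. The forecaster assumed a product with two conjugated enone units and expected energy to be released. From an energy-releasing but geometrically demanding step, the forecaster concluded that the transition state would be central. It expected the breaking ring bond to be stretched there, and it expected the forming bond to be the longer of the two.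

Now read the structures yourself. The reactant `C=[C:9]1CC(=O)[CH:5]1[CH2:2][CH:7]=O` is a four-membered ring in which C9 carries an exocyclic methylene group and C5 carries a side chain. That chain is the methylene carbon C2 and then the aldehyde carbon C7. In the product `C=[C:9](CC(=O)[CH:5]=[CH2:2])[CH:7]=O` there is no ring. C9-C7 forms, C9-C5 breaks and C7-C2 breaks, while C5-C2 rises to a double bond. The four atoms C9, C5, C2 and C7 make up the ring of reacting atoms at the saddle point.

What are the distances in that ring? The calculation gives C9-C7 at 1.78 Å and C9-C5 at 2.04 Å and C7-C2 at 1.68 Å at the transition state. Distances alone do not tell how much bonding is left, and for that we need a convention: bond orders are Wiberg bond orders in the IAO basis and charges are IAO charges, at B3LYP-D3(BJ)/def2-SVP on the data set's geometries. With it, the calculation gives C9-C7 with a bond order of 0.62 at the transition state, C9-C5 with a bond order of 0.36 and C7-C2 with a bond order of 0.73. For the fourth bond of the ring it gives C5-C2 with a bond order of 1.15. On each bond's share of its change: C9-C7 has made 59% of its change in bond order, C9-C5 has made 64% of its change in bond order, and C7-C2 has made 27% of its change in bond order. Setting the side-chain bond against the other two: at the transition state, C7-C2 is less advanced than C9-C7, and at the transition state, C7-C2 is less advanced than C9-C5. Over all three, on average the three forming and breaking bonds stand at 50% of their change in bond order at the transition state.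

Now your question about height. For the energies, the level is B3LYP-D3/TZVP in the gas phase and the energies are given in electronic energy, unless something else is named; a barrier is counted from the reactant as the data set optimised it on its own. The RGD1 data set reports no path followed from this saddle point at a DFT level; it assigned the saddle point to this reaction with a trained classifier; the energies, at B3LYP-D3/TZVP, are the set's own, and the bond orders and charges are ours, at B3LYP-D3(BJ)/def2-SVP on the set's geometries. For the forward direction the calculation gives a barrier in electronic energy at B3LYP-D3/TZVP in the gas phase (above the reactant as the data set optimised it on its own) that comes to 70.7 kcal/mol. Between the two sides it gives a reaction energy in electronic energy at B3LYP-D3/TZVP in the gas phase (between the molecules of the two sides, each as the data set optimised it on its own) that comes to -8.4 kcal/mol. For the way back it gives a 79.1 kcal/mol reverse barrier in electronic energy at B3LYP-D3/TZVP in the gas phase (above the product as the data set optimised it on its own).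

That leaves the verdicts, item by item. On the position of the saddle point: the blind forecast that the transition state would be central holds: the transition state is central. On the ring bond: the blind forecast of 2.10 Å for C9-C5 at the transition state came out 0.06 Å too long, which counts as a hit. On the new bond: the forecast of 2.20 Å for C9-C7 came out 0.42 Å too long. On the barrier: the blind forecast of 37.0 kcal/mol for the barrier in electronic energy at B3LYP-D3/TZVP in the gas phase (above the reactant as the data set optimised it on its own) came out 33.7 kcal/mol too low.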